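`c1cc([C@H:3]2[CH:10]=[CH:4][CH2:8][CH:2]=[CH:5]2)co1`

Look at the two reacting carbons in this drawing and you see a furan ring on C3, hydrogens alone on C8, and alkene carbons on both sides of each: `c1cc([C@H:3]2[CH:10]=[CH:4][CH2:8][CH:2]=[CH:5]2)co1>>c1cc(-[c:3]2[cH:10][cH:4][cH:8][cH:2][cH:5]2)co1.[H][H]`.

As drawn, from left to right, this step is a loss of dihydrogen from a cyclohexa-1,4-diene to an arene.

What is the reactant? It is a six-membered ring with two double bonds, C10-C4 and C2-C5, and the furan ring is joined to C3 through a carbon one atom away from the oxygen. Which hydrogens are at stake? You want H3, the only hydrogen on C3, and H8, one of the two on the methylene carbon C8. The H3-C3 bond breaks, the C8-H8 bond breaks, and the new H3-H8 bond forms, which gives dihydrogen. What becomes of the ring? C3-C10, C3-C5, C4-C8 and C8-C2, single as drawn in the reactant, gain double-bond character, and the six ring atoms make up the benzene ring of the arene.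

The zero of every barrier is the reactant at its lowest located minimum; one level serves throughout, B3LYP-D3(BJ)/def2-SVP, and the energies are electronic; a solvent model enters by single points alone, on the geometries optimised in the gas phase. For this step the calculation gives a barrier of 44.2 kcal/mol in the gas phase and of 43.9 kcal/mol in a conductor-like polarizable continuum model of toluene, a shift of -0.3 kcal/mol with the change of medium. Looking at all 117 counted steps of this class, this change of medium moves the barrier by -0.2 kcal/mol in the median; -0.3 kcal/mol to -0.1 kcal/mol covers eight of ten steps; this step belongs to those counted and lies at the lower edge of that span. As for a further step of this class, take 0.2 kcal/mol off its barrier in the gas phase to estimate the one in the conductor-like model of toluene, plus or minus 0.1 kcal/mol, the farthest that the span runs from its median; that margin is on the change of medium alone. Taking this step as the case, 44.2 kcal/mol less 0.2 kcal/mol is 44.0 kcal/mol; the barrier computed in the conductor-like model of toluene is 43.9 kcal/mol, so that 0.1 kcal/mol lies between the two, inside the margin; had nothing been taken off, 0.3 kcal/mol would lie between the two.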